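In `[CH2:6]=[S+:8][O-:3].O=[N+]([O-])c1ccc([C:9]#[CH:1])cc1>>O=[N+]([O-])c1ccc([C:9]2=[CH:1][CH2:6][S:8][O:3]2)cc1`, the structures place a benzene ring on C9, and that ring carries a nitro group para to C9. C1, the other alkyne carbon, carries one hydrogen, and C6 of the partner carries two. As drawn, from left to right, this step is a 1,3-dipolar cycloaddition of a sulfine (a thiocarbonyl oxide) to an alkyne.

On the left stand two molecules. The sulfine is a chain of three atoms: C6 is double-bonded to S8, and S8 is single-bonded to O3, with a formal positive charge on S8 and a formal negative charge on O3. The alkyne is a terminal one, with C9 and C1 sharing a triple bond. On the right stands one molecule, a five-membered ring of C9, C1, C6, S8 and O3, with the nitrophenyl group on C9. Two bonds are new: C6-C1 joins the methylene end of the sulfine to the terminal alkyne carbon, and O3-C9 joins the oxygen end to the carbon bearing the nitrophenyl group. No bond breaks as drawn. C6-S8 drops to a single bond, and C1-C9, triple in the alkyne, is double in the product. S8 and O3 are drawn in the product with no formal charge.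

Only the level of the energy changes: the geometries are those of B3LYP-D3(BJ)/def2-SVP; a reaction energy is the difference between the separate, relaxed molecules of the two sides; all energies are electronic energies in the gas phase. The reaction energy of this step is -61.1 kcal/mol at B3LYP/def2-SVP, -66.7 kcal/mol at B3LYP-D3(BJ)/def2-SVP, a shift of -5.6 kcal/mol. For this class (679 counted steps), the median shift is -8.7 kcal/mol and eight of ten fall between -10.6 kcal/mol and -6.5 kcal/mol; this step is among those counted and lies over that span. For a further step of this class, the class's rule gives its reaction energy at B3LYP-D3(BJ)/def2-SVP as the one at B3LYP/def2-SVP less 8.7 kcal/mol; the margin is 2.2 kcal/mol, as far as that span reaches from the median; the margin tells how well the one level can stand in for the other in this class, not how accurate either is. This step by the rule: -61.1 kcal/mol less 8.7 kcal/mol comes to -69.8 kcal/mol; the calculation at B3LYP-D3(BJ)/def2-SVP has -66.7 kcal/mol, a gap of 3.1 kcal/mol, outside the margin. Oxidised sulfur needs a larger basis than def2-SVP. With the geometries unchanged, a better level, ωB97M-V/def2-TZVP, gives this step a reaction energy of -53.3 kcal/mol.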